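What does the step `c1c(cccc1)C[N:6](C)Cc1ccccc1C(=O)C.[CH2:9](C(NC)=O)[Cl:2]>>CNC(=O)[CH2:9][N@@+:6](C)(Cc1ccccc1)Cc1ccccc1C(C)=O.[Cl-:2]` demand of its reacting atoms, and what does it cost?

N6 carries three carbon groups: a methyl group, a benzyl group and a second benzyl group with an acetyl group in the ortho position of its ring. C9 is a methylene carbon that bears Cl2 and is bonded to the carbonyl carbon of the methylamide group. The N6-C9 bond forms and the C9-Cl2 bond breaks. Both reactants are neutral, while on the product side N6 bears a positive formal charge and chloride stands as an anion. In kind, the step is a substitution of halide by a tertiary amine.

The forecaster reasoned that turning two neutral partners into a pair of ions would be costly, with only the molecules themselves to stabilise the ions. It expected the amide carbonyl next to C9 to lower the barrier. The forecaster thought that the amide hydrogen would lean toward the departing chloride and help to hold it. It reasoned that the groups on N6 would hinder the approach to C9. The barrier should come from the balance of these effects. The forecaster concluded that the transition state would be late, with C9-Cl2 clearly stretched and N6-C9 longer than a finished bond.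

Now the transition state. The optimised saddle point has lengths of 2.01 Å for N6-C9 and 2.35 Å for C9-Cl2 in the transition structure. Beside these stand a C9-Cl2 distance of 1.79 Å at the reactant end of the path and an N6-C9 distance of 1.50 Å at the path's end. For the forming bond, the blind forecast of 2.05 Å for N6-C9 in the transition structure lay 0.04 Å too long. The forecast of 2.33 Å for C9-Cl2 proved 0.02 Å too short.

How far has each bond changed there? GFN2-xTB gave both the charges and the Wiberg bond orders. The saddle point carries an N6-C9 bond order of 0.38 in the transition structure and a C9-Cl2 bond order of 0.47. Which partner gives up charge? The amine has given up charge at the saddle point, and the chloroacetamide has taken up charge at the saddle point.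

That leaves the energy. The coordinates and energies rest on a neural network potential named OrbMol v2. Barriers start from the complex of both partners, as gas-phase free energy (298 K and 1 atm, low modes after Grimme), unless said otherwise. The calculation returns a barrier of 34.0 kcal/mol. The blind forecast of 24.0 kcal/mol for the barrier came out 10.0 kcal/mol too low. The path began from a single initial conformer. The potential stands in for ωB97M-V with def2-TZVPD.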